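Student: What has to happen in this step, `CCOC(=O)N1CCN(C(NC(c2cccc([C:4](=[CH2:3])C)c2)(C)C)=O)CC1.[CH:5]1CCCCC1>>CC(C)(c1cccc(c1)[C:4]([CH2:3][CH:5]1CCCCC1)C)NC(=O)N1CCN(CC1)C(OCC)=O`, and how high is it?

Tutor: Look at the bonds. C3-C5 forms, joining the ring carbon C5 of the cyclohexyl radical to the methylene carbon C3 of the substrate. Nothing breaks as drawn, and C3-C4 turns into a single bond. As drawn, the step is an attack of a carbon radical on the unsubstituted end of a vinyl arene.

Now the groups on those atoms. C3 carries two hydrogens, and C4 carries a methyl group and the benzene ring. C5 carries one hydrogen and has two ring carbons beside it. In the product, C4 is the radical carbon, still bearing its methyl group and the benzene ring.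

So two questions about the geometry come up. How close do C3 and C5 come at the saddle point, and how much has C3-C4 stretched there?

The calculation shows a C3-C5 distance of 2.32 Å in the transition structure and a C3-C5 distance of 1.55 Å at the path's product end. For the other bond, the optimised structures have C3-C4 of length 1.33 Å in the path's first minimum, a C3-C4 distance of 1.36 Å at the saddle point and a C3-C4 distance of 1.50 Å at the end of the path.

Now the energy: how high does the barrier lie, and where does the step finish? Gas-phase electronic energy is meant, counted from the complex of the two partners. The source of the energies and structures is a neural network potential named OrbMol v2. In the calculation, the addition of the cyclohexyl radical has a 4.3 kcal/mol barrier. Computed for the same step is a -28.0 kcal/mol reaction energy from one end of the path to the other. A single arrangement and conformer of the partners was followed, and a lower one may exist. The potential was built to copy ωB97M-V/def2-TZVPD.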